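Look at what is drawn: two dienes, `[CH2:2]=[CH:7][C:5](=[CH2:1])C` and `[CH2:2]=[CH:7][C:5](=[CH2:1])C(F)(F)F`, each meeting the same partner, `[CH2:3]=[CH:9]C(=O)N(C)C`. What differs? Only the group on C5, methyl in one member and trifluoromethyl in the other. Where does that group sit relative to the reacting atoms? Directly on one of them. Two bonds form, C1-C3 and C2-C9. C7-C5 rises to a double bond, while C5-C1 drops to a single bond, as do C2-C7 and C3-C9. You can see that C5 stands in the middle of this change, next to C1, the methylene end that bonds to C3. The dimethylamide group sits on C9, the partner of C2.

What might you guess from these structures alone? The forecaster reasoned that the amide carbonyl would draw density out of the alkene. It thought the diene would then act as the donor. A methyl group on C5 should push density into the diene, while a trifluoromethyl group should pull density out of it. The forecaster expected the methyl member to have the lower barrier, and it guessed a size for the gap as well.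

Energies are given in electronic energy at ωB97M-V/def2-TZVP//B3LYP-D3(BJ)/def2-SVP in the gas phase, unless something else is named, and a barrier is counted from the separated molecules. The blind forecast that the methyl member would have the lower barrier does not hold: the barrier in electronic energy above the separated molecules at ωB97M-V/def2-TZVP//B3LYP-D3(BJ)/def2-SVP in the gas phase for the methyl member, 17.1 kcal/mol, is higher than that for the trifluoromethyl member, 13.6 kcal/mol. In the calculation, the barrier in electronic energy above the separated molecules at ωB97M-V/def2-TZVP//B3LYP-D3(BJ)/def2-SVP in the gas phase of the trifluoromethyl member lies 3.5 kcal/mol below that of the methyl member. On the gap, the blind forecast of 3.0 kcal/mol for the gap by which the methyl member would lie below the other, both barriers taken in electronic energy above the separated molecules at ωB97M-V/def2-TZVP//B3LYP-D3(BJ)/def2-SVP in the gas phase, came out 6.5 kcal/mol too large.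

Now to the transition states. How far has each forming bond come? Keep in mind that bond orders are Wiberg bond orders in the IAO basis, at B3LYP-D3(BJ)/def2-SVP. Begin at C1-C3, the new bond beside the changed group, and then turn to C2-C9. C2-C9 at the transition state of the methyl member, 2.47 Å, is longer than C1-C3, 2.07 Å, and at the transition state of the methyl member, C1-C3 is further along than C2-C9. Now take the same two bonds in the trifluoromethyl member. C1-C3 at the transition state of the trifluoromethyl member, 2.08 Å, is shorter than C2-C9, 2.47 Å, and C1-C3 is further along than C2-C9 at the transition state of the trifluoromethyl member.

What do you see when you set the two members side by side? The two members are about the same in the C2-C9 distance, the C1-C3 distance, the mean share of their change in bond order that the two forming bonds have made and the synchronicity, all at the transition state. And where on the path do they stand? The transition state is early in both members.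

Where does the step end? It ends in the rings `CC1=CC[C@@H](C(=O)N(C)C)CC1` and `CN(C)C(=O)[C@H]1CC=C(C(F)(F)F)CC1`. The reaction energy in electronic energy between the separate, relaxed molecules of the two sides at ωB97M-V/def2-TZVP//B3LYP-D3(BJ)/def2-SVP in the gas phase for the methyl member, -47.6 kcal/mol, is higher than that for the trifluoromethyl member, -51.5 kcal/mol.

And the barriers at the level of the geometries? The barrier in electronic energy above the separated molecules at B3LYP-D3(BJ)/def2-SVP in the gas phase for the methyl member, 10.2 kcal/mol, is higher than that for the trifluoromethyl member, 6.7 kcal/mol.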